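Which bonds change in `FC(F)(F)[CH2:6]/[CH:1]=[CH:5]\[CH:7]=[CH2:4]>>FC(F)(F)/[CH:6]=[CH:1]\[CH:5]=[CH:7]/[CH3:4]`, and how high is the barrier of this step?

The bond H6-C6 breaks and the bond H6-C4 forms. These are the one bond lost and the one bond made; every other change is a change of bond order along the carbon chain. On the left, C6 is a saturated carbon carrying the trifluoromethyl group and two hydrogens, one of them H6. It is joined to C1, and C1 is double-bonded to C5. C5 is joined to C7, and C7 is double-bonded to the methylene end C4. The chain C6, C1, C5, C7, C4 therefore holds five carbons, with a diene on the four from C1 to C4. The double bond C1-C5 is drawn cis, so C6 and C7 stand on one side of it.

Now follow the valences. Taking H6 off C6 leaves that carbon with three neighbours, so C6-C1 rises to a double bond. Putting the former H6 on C4 gives that carbon three hydrogens and C7 as its neighbours, so C7-C4 drops to a single bond. C1 now has its double bond toward C6, so C1-C5 drops to a single bond. C5 and C7 each have a valence free, so C5-C7 rises to a double bond. On the right, the diene spans C6 to C7, both of its double bonds are drawn cis, and C4 is a methyl group at the end of the chain. The trifluoromethyl group stays on C6, and no atom on either side carries a formal charge. The reaction is a hydrogen shift between the two ends of a five-carbon chain.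

Energies are electronic, at B3LYP-D3(BJ)/def2-SVP; the barrier is counted from the minimum at the reactant end of the path; each number in a solvent rests on single points at the gas-phase geometries and is set against the gas phase; 0.5 kcal/mol or less counts as about the same.

The calculation finds a barrier of 35.8 kcal/mol in the gas phase for this hydrogen shift.

Acetonitrile raises the barrier by 0.2 kcal/mol in the conductor-like model and raises it by 0.1 kcal/mol in SMD: both count as about the same as in the gas phase.

Toluene raises the barrier by 0.1 kcal/mol in the conductor-like model and lowers it by 0.1 kcal/mol in SMD: both count as about the same as in the gas phase.

Acetonitrile and toluene leave the barrier about where the other does, 0.1 kcal/mol apart, both in the conductor-like model.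

Charges are IAO charges.

The named atoms are the five chain carbons C6, C1, C5, C7 and C4 and the shifting hydrogen H6, and at them H6-C6 breaks, H6-C4 forms, C6-C1 and C5-C7 rise to double bonds, and C1-C5 and C7-C4 drop to single bonds.

At the transition state the named atoms bear about as much charge, signs aside, as at the reactant end of the path.

In every 100 steps computed alike whose named atoms bear about as much charge, signs aside, at the transition state, acetonitrile in the conductor-like model lowers the barrier in 55, raises it in 12 and leaves it about the same in 33: this step belongs to the 33 with about the same barrier; in SMD acetonitrile leaves this step's barrier about the same.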